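`N[C:7](=O)[C@H:4]1C[N-:9][NH+:1]=[C:3]1N`

Two bonds are redrawn in this step: N9-C7 forms and C7-C4 breaks. The reactant is `N[C:7](=O)[C@H:4]1C[N-:9][NH+:1]=[C:3]1N`, a five-membered ring in which C4 carries a carboxamide group whose carbonyl carbon is C7. In the ring, C4 is bonded to C3, the carbon that bears an amino group and is drawn with a double bond to N1. N1 is drawn protonated and positive, and its neighbour N9 is drawn with a negative charge. A methylene group links N9 to C4 and closes the ring. The product is `N[C:7](=O)[N:9]1C[CH:4]=[C:3](N)[NH:1]1`. Here the carboxamide group stands on N9, no formal charges remain, N1 is drawn as a neutral ring nitrogen with one hydrogen, N1-C3 drops to a single bond, and C3-C4 rises to a double bond. The carboxamide carbon therefore moves across the ring from a carbon to a nitrogen, and the ring itself keeps its five members. The reacting atoms at the transition state form a ring of four atoms.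

Several things are open. How long are the two bonds to C7 at the points of the path where they change? Where on that stretch does the transition state lie? How high is the barrier? Do the bonds change in one stage or in several?

Two conventions are needed to follow the path. For the energies, the level is B3LYP-D3(BJ)/def2-SVP in the gas phase and the energies are given in electronic energy, unless something else is named; a barrier is counted from the minimum at the reactant end of the path. For the bonding, the bond orders are of Wiberg's kind, in the IAO basis.

The place to look at near the reactant end is C7, still attached to C4, and its distance to N9 across the ring. The calculation gives that at 3% of the stretch of the path in which the bonds change the electronic energy at B3LYP-D3(BJ)/def2-SVP in the gas phase is 17.9 kcal/mol above the minimum at the reactant end of the path, with N9-C7 at 2.49 Å (bond order 0.07), C7-C4 at 1.64 Å (0.84).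

The next thing to look for is the top of the path. According to the calculation, the transition state lies at 35% of the stretch of the path in which the bonds change, and judged by how far the bond changes have come, the transition state is central. There the same two contacts of C7 are of interest, and at 35% of the stretch of the path in which the bonds change the electronic energy at B3LYP-D3(BJ)/def2-SVP in the gas phase is 34.2 kcal/mol above the minimum at the reactant end of the path, with N9-C7 at 2.08 Å (bond order 0.40), C7-C4 at 2.00 Å (0.47). The climb comes out as a barrier of 34.2 kcal/mol in electronic energy above the minimum at the reactant end of the path at B3LYP-D3(BJ)/def2-SVP in the gas phase. On the same geometries the calculation gives a barrier of 30.7 kcal/mol in electronic energy above the minimum at the reactant end of the path at ωB97M-V/def2-TZVP//B3LYP-D3(BJ)/def2-SVP in the gas phase.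

How far along the stretch does each of the two bonds reach its midpoint? For the breaking bond, C7-C4 is half changed at 36% of the stretch of the path in which the bonds change. For the forming bond, N9-C7 is half changed at 47% of that stretch. As for the shape of the whole event, along the path the bonds change in one stage.

Beyond the top, the thing to look at is the carboxamide carbon on its new partner N9 and its remaining contact to C4. On the product side the calculation gives that at 74% of the stretch of the path in which the bonds change the electronic energy at B3LYP-D3(BJ)/def2-SVP in the gas phase is 6.8 kcal/mol above the minimum at the reactant end of the path, with N9-C7 at 1.61 Å (bond order 0.86), C7-C4 at 2.46 Å (0.06).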